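Let us begin with the ring on the board, `N#CC[C@H:7]1[CH2:3][CH:4]=[N:5]1`. It has four atoms: C7, C3, C4 and N5. C7 carries one hydrogen and the cyanomethyl side chain, and a methylene separates the cyano group from the ring. C3 is a bare methylene, C4 bears one hydrogen, and N5 carries no substituent. The whole change reads `N#CC[C@H:7]1[CH2:3][CH:4]=[N:5]1>>N#CC/[CH:7]=[N:5]\[CH:4]=[CH2:3]`.

The step drawn here, read from left to right, is a four-electron ring opening of a 1-azetine.

We read across the arrow bond by bond. C3-C7 breaks. C3-C4 rises to a double bond, N5-C7 rises to a double bond, and C4-N5 drops to a single bond. On the right we have an open chain: C3 is now a terminal methylene, N5 links C4 and C7, and C7 still holds the side chain.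

The charges are IAO charges and the bond orders are of Wiberg's kind, in the IAO basis, at B3LYP-D3(BJ)/def2-SVP.

Three questions go on the board. How far has C3-C7 stretched at the saddle point? Have the bonds around the ring moved along with it? Does charge shift between C3 and C7 as they part?

We take the stretch. The calculation begins with C3-C7 measuring 1.56 Å at the reactant end of the path and arrives at C3-C7 measuring 2.15 Å at the transition state. In bond order, the breaking bond shows a bond order of 0.56 for C3-C7, and C3-C7 stands at 46% of its change in bond order. Around the ring, the same structure carries a bond order of 1.36 for C3-C4, a bond order of 1.36 for N5-C7 and a bond order of 1.57 for C4-N5.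

What about the two carbons that part? The ring has -0.29 e on C3 at the reactant end of the path and 0.03 e on C7. The saddle point has -0.35 e on C3 at the transition state and 0.06 e on C7.

Where does this structure lie between ring and chain? The transition state is central. And what does the route look like? The path has a single stage.

Now we turn to the energies: barriers are counted from the minimum at the reactant end of the path; unless something else is named they are given in free energy (harmonic, 1 atm), in the gas phase, at M06-2X/def2-TZVP//B3LYP-D3(BJ)/def2-SVP. How high is the climb? For this opening the calculation gives a barrier in free energy (harmonic, 1 atm) above the minimum at the reactant end of the path at M06-2X/def2-TZVP//B3LYP-D3(BJ)/def2-SVP in the gas phase that comes to 40.4 kcal/mol. And where does the step end? The open chain comes out with a reaction energy of -3.2 kcal/mol in free energy (harmonic, 1 atm) between the minima at the two ends of the path at M06-2X/def2-TZVP//B3LYP-D3(BJ)/def2-SVP in the gas phase.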